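`C=N[C:1](N)([C:3]#N)[C-:8]=[NH2+:9]`

Notes to self on the cyano shift. The bonds in play: C8-C3 forms and C1-C3 breaks. Those are the two drawn changes, and everything else in the skeleton stays attached where it was.

The reactant is `C=N[C:1](N)([C:3]#N)[C-:8]=[NH2+:9]`. C1 is a carbon with four substituents: the imine nitrogen, an amino group, the cyano carbon C3, and C8. C8 carries the formal negative charge and is drawn with a double bond to N9, which carries the formal positive charge. The product is `C=N/[C:1](N)=[C:8](/[C:3]#N)[NH2:9]`. There the cyano group sits on C8, N9 is a plain amino nitrogen, and the formal charges are gone. In the drawn structures C8-N9 drops to a single bond and C8-C1 rises to a double bond. So the cyano carbon moves from one carbon to its neighbour, and at the transition state the reacting atoms C1, C3 and C8 form a ring of three atoms.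

Questions I want answered while walking the path. How high is the barrier? Where on the path does the transition state lie? How long are the forming and the breaking bond at the points I look at, and what bond orders go with those lengths? Does the path have an intermediate stop anywhere?

Conventions, so I do not trip over them when rereading: the level is B3LYP-D3(BJ)/def2-SVP in the gas phase and the energies are given in electronic energy, unless something else is named; a barrier is counted from the minimum at the reactant end of the path. Also, the bond orders are of Wiberg's kind, in the IAO basis.

Start on the reactant side and look at where C3 stands relative to its old partner C1 and its new partner C8. In the calculation, 27% into the stretch of the path in which the bonds change, the electronic energy at B3LYP-D3(BJ)/def2-SVP in the gas phase stands at 15.7 kcal/mol above the minimum at the reactant end of the path; C8-C3 is 1.90 Å long (bond order 0.29), C1-C3 is 1.59 Å long (0.79).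

Next thing to locate is the top. Along this walk, the transition state lies at 44% of the stretch of the path in which the bonds change. On the character of that saddle point, judged by how far the bond changes have come, the transition state is central.

Now look just past the top, again at the two distances from C3 and their bond orders. The computed path says that 49% into the stretch of the path in which the bonds change, the electronic energy at B3LYP-D3(BJ)/def2-SVP in the gas phase stands at 19.1 kcal/mol above the minimum at the reactant end of the path; C8-C3 is 1.70 Å long (bond order 0.63), C1-C3 is 1.71 Å long (0.55).

For each bond on its own there is a midpoint marker. For the new bond, C8-C3 reaches half of its change at 45% of the stretch of the path in which the bonds change. For the old bond, C1-C3 reaches half of its change at 53% of that stretch.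

On the question of an intermediate stop, the path has a single stage.

That leaves the height. The path itself has a 19.4 kcal/mol barrier in electronic energy above the minimum at the reactant end of the path at B3LYP-D3(BJ)/def2-SVP in the gas phase. The single-point check on the same geometries gives a 24.4 kcal/mol barrier in electronic energy above the minimum at the reactant end of the path at ωB97M-V/def2-TZVP//B3LYP-D3(BJ)/def2-SVP in the gas phase.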